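How much does the barrier of this step differ from level to level, and where do I begin?

Begin with the bonds, and read them off the drawing: in `C[C:3]1(C)[CH:8]=[C:2](c2cccc([N+](=O)[O-])c2)[CH:7]=[CH:4][S:5]1>>C[C:3](C)=[CH:8]/[C:2](c1cccc([N+](=O)[O-])c1)=[CH:7]\[CH:4]=[S:5]`, S5-C3 breaks, and nothing new is joined. Now walk along the ring from that break. C3 carries the two methyl groups, and C3-C8 rises to a double bond. C8-C2 drops to a single bond. C2 carries the nitrophenyl group, and C2-C7 rises to a double bond. C7-C4 drops to a single bond, and S5-C4 rises to a double bond, which leaves sulfur at the end of the chain. The six ring atoms S5, C3, C8, C2, C7 and C4 have become an open chain.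

As drawn, from left to right, this step is a six-electron ring opening of a 2H-thiopyran, in which the bond from sulfur to the saturated ring carbon breaks, to an open-chain thiocarbonyl compound with a cis middle double bond.

That gives you the questions to put to the calculation. How high is the saddle point on the way from the ring to the chain? Where does the open chain lie against the ring? And how far do those numbers differ from one level to another?

The saddle point and the minima on both sides were optimised at B3LYP-D3(BJ)/def2-SVP in the gas phase, and two further levels are single points on those geometries. Before any number, one convention: energies are given in electronic energy at B3LYP-D3(BJ)/def2-SVP in the gas phase, unless something else is named, and a barrier is counted from the reactant at its lowest located minimum.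

Take the geometry's own level as your starting point. For the step from ring to chain, the calculation finds a barrier in electronic energy above the reactant at its lowest located minimum at B3LYP-D3(BJ)/def2-SVP in the gas phase that comes to 21.7 kcal/mol. Beside that barrier stands a reaction energy in electronic energy between the separate, relaxed molecules of the two sides at B3LYP-D3(BJ)/def2-SVP in the gas phase that comes to 15.1 kcal/mol.

Now keep the functional and change only the basis set. The saddle point then shows a barrier in electronic energy above the reactant at its lowest located minimum at B3LYP-D3(BJ)/6-31G(d)//B3LYP-D3(BJ)/def2-SVP in the gas phase that comes to 21.0 kcal/mol. The two sides of the step come out with a reaction energy in electronic energy between the separate, relaxed molecules of the two sides at B3LYP-D3(BJ)/6-31G(d)//B3LYP-D3(BJ)/def2-SVP in the gas phase that comes to 13.6 kcal/mol. Going from B3LYP-D3(BJ)/def2-SVP to B3LYP-D3(BJ)/6-31G(d)//B3LYP-D3(BJ)/def2-SVP, in electronic energy in the gas phase, moves the barrier, counted from the reactant at its lowest located minimum, by 0.7 kcal/mol, which counts as about the same.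

The last single point changes both the functional and the basis set. Here the step has a barrier in electronic energy above the reactant at its lowest located minimum at ωB97M-V/def2-TZVP//B3LYP-D3(BJ)/def2-SVP in the gas phase that comes to 30.1 kcal/mol. For the two sides, the calculation arrives at a reaction energy in electronic energy between the separate, relaxed molecules of the two sides at ωB97M-V/def2-TZVP//B3LYP-D3(BJ)/def2-SVP in the gas phase that comes to 21.7 kcal/mol. Going from B3LYP-D3(BJ)/def2-SVP to ωB97M-V/def2-TZVP//B3LYP-D3(BJ)/def2-SVP, in electronic energy in the gas phase, raises the barrier, counted from the reactant at its lowest located minimum, by 8.4 kcal/mol.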